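Take the ring of six reacting atoms at the endo transition state of `CO/[CH:9]=[CH:3]/[CH:7]=[CH:1]/C.FC(F)C[CH:4]=[O:5]>>CO[C@H:9]1[CH:3]=[CH:7][C@@H:1](C)[C@@H:4](CC(F)F)[O:5]1`: C1, C7, C3, C9, O5 and C4. As drawn, from left to right, this step is a hetero-Diels-Alder reaction of a diene with a heterodienophile.

What can you read off the drawing? The diene `C/[CH:1]=[CH:7]/[CH:3]=[CH:9]/OC` brings the chain C9, C3, C7 and C1, with the methoxy group on C9 and the methyl group on C1. Its partner `[O:5]=[CH:4]CC(F)F` brings C4 and O5, and C4 carries the difluoroethyl chain. Which bonds are new? C1-C4 forms, and C9-O5 forms. What becomes of the old ones? C7-C3 rises to a double bond. C1-C7 drops to a single bond, C3-C9 drops to a single bond, and C4-O5 drops to a single bond.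

Now for the energies. The saddle point and the minima on both sides were optimised at B3LYP-D3(BJ)/def2-SVP, in the gas phase, and every other level you meet here is a single point on those geometries. So you have two questions to keep in mind. How high is the barrier at the geometry's own level? And what does each single point give for this same saddle point?

Before we answer them, one convention: unless something else is named, barriers are counted from the separated molecules and given in electronic energy, in the gas phase, at B3LYP-D3(BJ)/def2-SVP. Start at home, where the calculation gives a barrier of 11.7 kcal/mol at B3LYP-D3(BJ)/def2-SVP in the gas phase, in electronic energy, above the separated molecules. What does the first single point say? There you read a barrier of 21.1 kcal/mol at B3LYP/6-31G(d)//B3LYP-D3(BJ)/def2-SVP in the gas phase, in electronic energy, above the separated molecules. The next one uses the same basis set, and it comes to a barrier of 11.9 kcal/mol at B3LYP-D3(BJ)/6-31G(d)//B3LYP-D3(BJ)/def2-SVP in the gas phase, in electronic energy, above the separated molecules. Keep that basis set and turn to another functional: now you have a barrier of 14.7 kcal/mol at M06-2X/6-31G(d)//B3LYP-D3(BJ)/def2-SVP in the gas phase, in electronic energy, above the separated molecules. That functional with a different basis set brings us to a barrier of 15.8 kcal/mol at M06-2X/6-311+G(d,p)//B3LYP-D3(BJ)/def2-SVP in the gas phase, in electronic energy, above the separated molecules.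

What about the far end of the path? At the geometry's own level you find a -28.2 kcal/mol reaction energy at B3LYP-D3(BJ)/def2-SVP in the gas phase, in electronic energy, between the separate, relaxed molecules of the two sides. Take the single points in the same order, and the opening entry is a -19.2 kcal/mol reaction energy at B3LYP/6-31G(d)//B3LYP-D3(BJ)/def2-SVP in the gas phase, in electronic energy, between the separate, relaxed molecules of the two sides. The second is a -28.4 kcal/mol reaction energy at B3LYP-D3(BJ)/6-31G(d)//B3LYP-D3(BJ)/def2-SVP in the gas phase, in electronic energy, between the separate, relaxed molecules of the two sides. The third is a -36.1 kcal/mol reaction energy at M06-2X/6-31G(d)//B3LYP-D3(BJ)/def2-SVP in the gas phase, in electronic energy, between the separate, relaxed molecules of the two sides. The fourth is a -32.0 kcal/mol reaction energy at M06-2X/6-311+G(d,p)//B3LYP-D3(BJ)/def2-SVP in the gas phase, in electronic energy, between the separate, relaxed molecules of the two sides.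

Back to the barrier, then: how far does each single point stand from home? Going from B3LYP-D3(BJ)/def2-SVP to B3LYP/6-31G(d)//B3LYP-D3(BJ)/def2-SVP, in electronic energy in the gas phase, raises the barrier, counted from the separated molecules, by 9.4 kcal/mol. Next, going from B3LYP-D3(BJ)/def2-SVP to B3LYP-D3(BJ)/6-31G(d)//B3LYP-D3(BJ)/def2-SVP, in electronic energy in the gas phase, moves the barrier, counted from the separated molecules, by 0.2 kcal/mol: the two values count as about the same. For the third single point, going from B3LYP-D3(BJ)/def2-SVP to M06-2X/6-31G(d)//B3LYP-D3(BJ)/def2-SVP, in electronic energy in the gas phase, raises the barrier, counted from the separated molecules, by 3.0 kcal/mol. And for the fourth, going from B3LYP-D3(BJ)/def2-SVP to M06-2X/6-311+G(d,p)//B3LYP-D3(BJ)/def2-SVP, in electronic energy in the gas phase, raises the barrier, counted from the separated molecules, by 4.1 kcal/mol.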